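`CC(=O)/[CH:4]=[CH:5]/[CH:3]=[CH2:8].FC[CH:9]=[O:2]`

What is the barrier of this step, and how far does its number differ from one level of theory to the next?

Begin with the ring of six reacting atoms at the saddle point: C4, C5, C3, C8, C9 and O2, in the step drawn as `CC(=O)/[CH:4]=[CH:5]/[CH:3]=[CH2:8].FC[CH:9]=[O:2]>>CC(=O)[C@H:4]1[CH:5]=[CH:3][CH2:8][C@@H:9](CF)[O:2]1`. The step drawn here, read from left to right, is a hetero-Diels-Alder reaction of a diene with a heterodienophile. Now read the two sides against each other, atom by atom, and you can name every drawn change yourself. Two bonds form: C8-C9 forms, and C4-O2 forms. Around the ring, C9-O2 drops to a single bond, C5-C4 drops to a single bond, C8-C3 drops to a single bond, and C3-C5 rises to a double bond. The saddle point itself is endo, with the acetyl carbonyl group s-cis to the reacting C5-C4 double bond.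

Next, ask where the structures come from. The saddle point and the minima on both sides were optimised at B3LYP-D3(BJ)/def2-SVP, and every other level we meet today is a single point on those geometries. That leaves two questions for each level. How high is the barrier, and what is the energy of the reaction?

Unless something else is named, barriers are counted from the separated molecules and given in electronic energy, in the gas phase, at B3LYP-D3(BJ)/def2-SVP. For the geometry's own level, the calculation gives a 16.3 kcal/mol barrier at B3LYP-D3(BJ)/def2-SVP in the gas phase, in electronic energy, above the separated molecules. Between the two sides of the step it finds a reaction energy of -26.9 kcal/mol at B3LYP-D3(BJ)/def2-SVP in the gas phase, in electronic energy, between the separate, relaxed molecules of the two sides.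

Let us take the other levels one functional after another, and one basis set after another. What does the barrier come to at the next level? This single point yields an 18.2 kcal/mol barrier at M06-2X/6-31G(d)//B3LYP-D3(BJ)/def2-SVP in the gas phase, in electronic energy, above the separated molecules. Set that beside our starting value: going from B3LYP-D3(BJ)/def2-SVP to M06-2X/6-31G(d)//B3LYP-D3(BJ)/def2-SVP, in electronic energy in the gas phase, raises the barrier, counted from the separated molecules, by 1.9 kcal/mol. And for the two ends of the step? They come with a reaction energy of -33.8 kcal/mol at M06-2X/6-31G(d)//B3LYP-D3(BJ)/def2-SVP in the gas phase, in electronic energy, between the separate, relaxed molecules of the two sides.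

Keep that functional and change the basis set. The single point there comes out at a 22.1 kcal/mol barrier at M06-2X/def2-TZVP//B3LYP-D3(BJ)/def2-SVP in the gas phase, in electronic energy, above the separated molecules. Again, set it beside the starting value: going from B3LYP-D3(BJ)/def2-SVP to M06-2X/def2-TZVP//B3LYP-D3(BJ)/def2-SVP, in electronic energy in the gas phase, raises the barrier, counted from the separated molecules, by 5.8 kcal/mol. For the two ends, the calculation has a reaction energy of -28.8 kcal/mol at M06-2X/def2-TZVP//B3LYP-D3(BJ)/def2-SVP in the gas phase, in electronic energy, between the separate, relaxed molecules of the two sides.

One functional remains. Ask it the same two questions. For the saddle point, it yields a 19.7 kcal/mol barrier at ωB97X-D/def2-SVP//B3LYP-D3(BJ)/def2-SVP in the gas phase, in electronic energy, above the separated molecules. Measured from the starting value, going from B3LYP-D3(BJ)/def2-SVP to ωB97X-D/def2-SVP//B3LYP-D3(BJ)/def2-SVP, in electronic energy in the gas phase, raises the barrier, counted from the separated molecules, by 3.4 kcal/mol. The two ends of the step, finally, come with a reaction energy of -32.8 kcal/mol at ωB97X-D/def2-SVP//B3LYP-D3(BJ)/def2-SVP in the gas phase, in electronic energy, between the separate, relaxed molecules of the two sides.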